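A: On the left of `O=C(c1cccc(-[c:1]2[n:6][s:2][c:5](=O)[o:9]2)c1)C(F)(F)F>>O=C(c1cccc([C:1]#[N+:6][S-:2])c1)C(F)(F)F.O=[C:5]=[O:9]`, C1 carries a benzene ring, and that ring bears a trifluoroacetyl group at its meta position. C1 also stands in a five-membered ring, bonded to N6 and O9. C5 stands between S2 and O9 and carries a carbonyl oxygen.

B: Which bonds have to go?

A: C1-O9 breaks and S2-C5 breaks, so C5 leaves with O9 and its carbonyl oxygen. C5-O9 rises to a double bond. On the right, C1 and N6 are drawn with a triple bond, with a positive charge on N6 and a negative charge on S2.

B: Give the step its name.

A: The step drawn here, read from left to right, is a loss of carbon dioxide from a 1,3,4-oxathiazol-2-one to a nitrile sulfide.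

B: Where do the geometries come from?

A: The saddle point and the minima on both sides were optimised at B3LYP-D3(BJ)/def2-SVP. Every other level here is a single point on those geometries.

B: Then the questions are open ones. How high is the barrier at the geometry's own level, what does each other level give, and how far apart are the numbers?

A: Barriers are counted from the reactant at its lowest located minimum; unless something else is named they are given in electronic energy, in the gas phase, at B3LYP-D3(BJ)/def2-SVP.

B: Start with the level of the geometries.

A: For breaking these two ring bonds, the calculation finds a 35.1 kcal/mol barrier in electronic energy above the reactant at its lowest located minimum at B3LYP-D3(BJ)/def2-SVP in the gas phase.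

B: Change only the basis set. What comes out?

A: That single point gives a 34.5 kcal/mol barrier in electronic energy above the reactant at its lowest located minimum at B3LYP-D3(BJ)/def2-TZVP//B3LYP-D3(BJ)/def2-SVP in the gas phase.

B: And the next level, with another functional?

A: Here the saddle point stands at a 41.7 kcal/mol barrier in electronic energy above the reactant at its lowest located minimum at M06-2X/def2-TZVP//B3LYP-D3(BJ)/def2-SVP in the gas phase.

B: The remaining level?

A: It yields a 42.3 kcal/mol barrier in electronic energy above the reactant at its lowest located minimum at ωB97X-D/def2-TZVP//B3LYP-D3(BJ)/def2-SVP in the gas phase.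

B: Now the two ends of the step, with the products apart from each other. What separates them?

A: In the same order, the calculation starts from a 15.3 kcal/mol reaction energy in electronic energy between the separate, relaxed molecules of the two sides at B3LYP-D3(BJ)/def2-SVP in the gas phase. The change of basis set brings a 12.3 kcal/mol reaction energy in electronic energy between the separate, relaxed molecules of the two sides at B3LYP-D3(BJ)/def2-TZVP//B3LYP-D3(BJ)/def2-SVP in the gas phase. The third level has an 18.1 kcal/mol reaction energy in electronic energy between the separate, relaxed molecules of the two sides at M06-2X/def2-TZVP//B3LYP-D3(BJ)/def2-SVP in the gas phase. The fourth has a 17.8 kcal/mol reaction energy in electronic energy between the separate, relaxed molecules of the two sides at ωB97X-D/def2-TZVP//B3LYP-D3(BJ)/def2-SVP in the gas phase.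

B: Back to the barrier. Set each single point against the geometry's own level, beginning with the basis set.

A: Going from B3LYP-D3(BJ)/def2-SVP to B3LYP-D3(BJ)/def2-TZVP//B3LYP-D3(BJ)/def2-SVP, in electronic energy in the gas phase, moves the barrier, counted from the reactant at its lowest located minimum, by 0.6 kcal/mol, which counts as about the same.

B: The third level?

A: Going from B3LYP-D3(BJ)/def2-SVP to M06-2X/def2-TZVP//B3LYP-D3(BJ)/def2-SVP, in electronic energy in the gas phase, raises the barrier, counted from the reactant at its lowest located minimum, by 6.6 kcal/mol.

B: And the fourth?

A: Going from B3LYP-D3(BJ)/def2-SVP to ωB97X-D/def2-TZVP//B3LYP-D3(BJ)/def2-SVP, in electronic energy in the gas phase, raises the barrier, counted from the reactant at its lowest located minimum, by 7.2 kcal/mol.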